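`CC(C)O/[CH:7]=[CH:3]\[CH2:4][O:9][C:6]#[N:1]>>CC(C)O[C@@H:7]([CH:3]=[CH2:4])[N:1]=[C:6]=[O:9]`

`CCO/[CH:7]=[CH:3]\[CH2:4][O:9][C:6]#[N:1]>>CCO[C@@H:7]([CH:3]=[CH2:4])[N:1]=[C:6]=[O:9]`

The two reactions shown share their class: either one, taken from left to right as drawn, is a [3,3]-sigmatropic rearrangement of an allylic cyanate or thiocyanate to an isocyanate or isothiocyanate.

What the isopropoxy member and the ethoxy member have in common is the reacting chain. On the left-hand side of each, C7 is double-bonded to C3, C3 is joined to the methylene carbon C4, C4 carries O9, and O9 bears the cyano group, in which C6 is triple-bonded to N1. On the right-hand side of each stands an isocyanate group made up of N1, C6 and O9, attached through N1 to C7, and C7 carries the vinyl group made up of C3 and C4. The bond that forms is N1-C7, and the bond that breaks is O9-C4. C3-C7 drops to a single bond, while C4-C3 and C6-O9 each rise to a double bond. N1-C6 is drawn as a triple bond on the left-hand side and as a double bond on the right-hand side. The one group changed is the alkoxy group: isopropoxy in the isopropoxy member, ethoxy in the ethoxy member. On both sides of each reaction this group is bonded through its oxygen to C7, directly on an atom whose bonds change.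

Reactants and products keep the structures optimised at B3LYP-D3(BJ)/def2-SVP, at whichever level their energy is computed; for both members the reaction energy is taken between the reactant and the product, each at its lowest located minimum, right-hand side less left-hand side; a difference of 1.0 kcal/mol or less is too close to call; above that, the lower reaction energy is the more negative or less positive one; the reaction energies compared are electronic ones, for the gas phase. The isopropoxy member's reaction energy at B3LYP/def2-SVP amounts to -25.0 kcal/mol, the ethoxy member's to -26.4 kcal/mol; the two differ by 1.4 kcal/mol, with the ethoxy member the lower. The isopropoxy member has a reaction energy of -25.0 kcal/mol at B3LYP-D3(BJ)/def2-SVP, the ethoxy member one of -25.6 kcal/mol, 0.6 kcal/mol from each other: no lower member is named. Subtracting the isopropoxy member's reaction energy from the ethoxy member's gives the energy of a formal exchange: the ethoxy member's reaction forwards, the isopropoxy member's backwards. As the level changes, the isopropoxy member's reaction energy shifts by 0.0 kcal/mol, the ethoxy member's by +0.8 kcal/mol; the difference was -1.4 kcal/mol and becomes -0.6 kcal/mol: a change of 0.8 kcal/mol. In this class, where 206 pairs of 148 reactions are counted, one reaction energy shifts by 1.0 kcal/mol and a pair's difference by 0.7 kcal/mol (median sizes); in eight pairs out of ten the difference changes by 1.4 kcal/mol at most; a lower member is named at B3LYP/def2-SVP in 144 pairs; at B3LYP-D3(BJ)/def2-SVP that member stays lower in 125, gives way in none, and the call is too close in 19; this pair was itself counted. If a further pair from the class is to be judged, the difference at B3LYP/def2-SVP serves as the estimate at B3LYP-D3(BJ)/def2-SVP, to within 1.4 kcal/mol eight times out of ten; the ranking is kept in 125 of 144 ranked pairs; the 0.7 kcal/mol of a difference compares with 1.0 kcal/mol for a reaction energy on its own: larger, though not double; agreement between the two settings is counted; the accuracy of either level is a separate matter. For this pair the rule is off by 0.8 kcal/mol, a miss within the 1.4 kcal/mol that covers eight pairs in ten; the ranking that can be given at B3LYP/def2-SVP, with the ethoxy member lower, is too close to call at B3LYP-D3(BJ)/def2-SVP.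

How often such an estimate holds was counted on some computed cases of the class; for further cases it may hold less often.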